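Start with the ring: `[cH:11]1[cH:2][n:7][n:1][cH:10][n:6]1` is a triazine, with three ring nitrogens, N1, N6 and N7, and three ring carbons, C2, C10 and C11, each of those carbons bearing one hydrogen and no other group. C10 stands between two nitrogens, N1 and N6. C2 has one nitrogen neighbour, N7, and one carbon neighbour, C11. Going round the ring from C2 to C10 passes two atoms on either side: N7 and N1 one way, C11 and N6 the other.

The partner is `COC[CH:4]=[CH2:5]`, a terminal alkene with a short ether arm. C5 is a methylene end with hydrogens alone on it. C4 bears one hydrogen and a methoxymethyl group, so the ether oxygen is attached to the methylene next to C4, and a methyl group ends the chain. No heteroatom stands directly on C4 or C5.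

The product is `COC[C@H:4]1[C@H:10]2[N:1]=[N:7][C@H:2]([CH:11]=[N:6]2)[CH2:5]1`. Reading it against the two reactants, C2 and C10 are now bridgeheads, each with a new carbon neighbour. C2-C5 forms and C10-C4 forms, so the carbon with the methoxymethyl group is joined to the carbon between the two nitrogens, and the methylene end is joined to C2. Those are the two new bonds, and no bond breaks outright. Three bridges of two atoms each now link C2 and C10: C5 and C4, N7 and N1, C11 and N6. C5-C4 drops to a single bond. N7-N1 rises to a double bond, and so does C11-N6. C2-N7, N1-C10, C11-C2 and C10-N6 each drop to a single bond. How high is the barrier to this one step?

Energies are electronic, at B3LYP-D3(BJ)/def2-SVP; the barrier is counted from the complex of the two partners; each number in a solvent rests on single points at the gas-phase geometries and is set against the gas phase; 0.5 kcal/mol or less counts as about the same. For this cycloaddition the calculation finds a barrier of 20.9 kcal/mol in the gas phase. With the conductor-like model, acetonitrile lowers the barrier by 1.2 kcal/mol; toluene lowers it by 0.6 kcal/mol. With SMD, acetonitrile lowers the barrier by 0.5 kcal/mol; toluene raises it by 0.5 kcal/mol: both count as about the same as in the gas phase. For toluene SMD leaves the barrier 1.1 kcal/mol above the conductor-like model's, the larger of the two gaps between the models. The charges are IAO charges. The labelled atoms are, as drawn, the ring atoms C2, N7, N1, C10, N6 and C11 of the triazine and the alkene carbons C4 and C5: C2-C5 and C10-C4 form between them, C5-C4, C2-N7, N1-C10, C11-C2 and C10-N6 each drop to a single bond, and N7-N1 and C11-N6 each rise to a double bond. Signs aside, the labelled atoms bear about as much charge at the transition state as at the reactant end of the path. Take 100 steps computed alike whose labelled atoms bear about as much charge, signs aside, at the transition state: acetonitrile in the conductor-like model lowers the barrier in 51 of them, leaves it about the same in 33 and raises it in 16; this step is among the 51 with the lower barrier; in SMD acetonitrile leaves this step's barrier about the same.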